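`[F:3][C:1][F:7].CC(C)(OC(F)(F)F)[C:8]#[CH:4]`

The question is which atoms of these two molecules join, and how this step stands in its class. Two fluorine atoms, F3 and F7, sit on C1, the carbene carbon. C4 is the end carbon of the alkyne and bears one hydrogen. C8, the inner alkyne carbon, bears a carbon with two methyl groups and an oxygen, and that oxygen carries a trifluoromethyl group. The reaction as drawn is `[F:3][C:1][F:7].CC(C)(OC(F)(F)F)[C:8]#[CH:4]>>CC(C)(OC(F)(F)F)[C:8]1=[CH:4][C@@:1]1([F:3])[F:7]`. As drawn, from left to right, this step is an addition of a singlet carbene to an alkyne (a cyclopropene forms). The left side holds two separate molecules: difluorocarbene, `[F:3][C:1][F:7]`, and the alkyne, `[CH:4]#[C:8]C(C)(C)OC(F)(F)F`, which is also an ether. The right side holds one molecule, `CC(C)(OC(F)(F)F)[C:8]1=[CH:4][C:1]1([F:3])[F:7]`. Two bonds form, C1-C4 and C1-C8, both at the carbene carbon. C1, C4 and C8 make up a three-membered ring in the product. The triple bond C4-C8 drops to a double bond, and this double bond lies in the ring. No drawn bond breaks, and no atom leaves its partner. C1 ends with four single bonds, to F3, F7, C4 and C8. Electronic energies in the gas phase are used throughout; by reaction energy is meant the difference between the separate, relaxed molecules of the two sides; one set of geometries, optimised at B3LYP-D3(BJ)/def2-SVP, serves both levels. The reaction energy of this step is -55.5 kcal/mol at M06-2X/def2-TZVP, -52.0 kcal/mol at ωB97M-V/def2-TZVP: a shift of +3.5 kcal/mol. In this class, with 239 steps counted, shifts run from +1.9 kcal/mol to +3.4 kcal/mol in eight cases of ten, with a median of +2.7 kcal/mol; this step is among those counted and lies over that span. As to a further step of the class, the class's rule gives its reaction energy at ωB97M-V/def2-TZVP as the one at M06-2X/def2-TZVP plus 2.7 kcal/mol, usually to within 0.8 kcal/mol, as far as that span reaches from the median; it is the shift's spread that the margin measures: how near either level comes to the true value is another matter. This step by the rule: -55.5 kcal/mol plus 2.7 kcal/mol comes to -52.8 kcal/mol, against -52.0 kcal/mol at ωB97M-V/def2-TZVP; 0.8 kcal/mol apart, inside the margin; a step beyond the span's end nearer the median can still lie inside the margin, which is the span's longer side.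

How often such an estimate holds was counted on some computed cases of the class; for further cases it may hold less often.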